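Start with the groups that sit on and next to the reacting atoms in this reaction, drawn here with its labels: `C[S@:8](=[O:6])[CH2:4][CH2:7]C(F)(F)C(F)(F)F>>C[S:8][OH:6].FC(F)(F)C(F)(F)[CH:7]=[CH2:4]`. As drawn, from left to right, this step is a sulfoxide syn elimination.

What do you find at sulfur? S8 bears a methyl group, the oxygen O6 and the methylene carbon C4, and the drawing gives S8 a defined configuration. Next door to C4 stands C7, a second methylene carbon. What does C7 carry? It has two hydrogens, one of them named H7, and a pentafluoroethyl group, joined through its difluoromethylene carbon. So the chain runs from S8 through C4 to C7 and then on into the fluorinated group, and you can see that the reactant `C[S@](=O)CCC(F)(F)C(F)(F)F` is one open-chain molecule with no ring anywhere.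

Which bonds change? You can read them off the labels. Two bonds break: C4-S8, which takes the sulfur away from the chain, and H7-C7, which takes one hydrogen off the carbon that bears the fluorinated group. One bond forms: H7-O6, between that same hydrogen and the oxygen on sulfur. The C7-C4 bond rises to a double bond, and the S8-O6 double bond drops to a single bond.

Where does that leave you? Two molecules stand on the right. In `C[S:8][OH:6]`, a sulfenic acid, S8 holds the methyl group and O6, and O6 now bears the former H7. In `[CH2:4]=[CH:7]C(F)(F)C(F)(F)F`, C4 is a terminal methylene end and C7 bears one hydrogen and the pentafluoroethyl group.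

Electronic energies in the gas phase, barriers from the reactant at its lowest located minimum; both levels on geometries from B3LYP-D3(BJ)/def2-SVP. The barrier of this step: 21.8 kcal/mol at B3LYP-D3(BJ)/def2-SVP; 29.1 kcal/mol at B3LYP-D3(BJ)/def2-TZVP; the move, +7.3 kcal/mol. That move has a median of +6.5 kcal/mol in its class (48 steps computed alike) and runs from +5.8 kcal/mol to +7.3 kcal/mol in eight of ten: this step lies at the upper edge of that span. A next step of this class computed alike: its barrier at B3LYP-D3(BJ)/def2-SVP plus the class's median, give or take 0.8 kcal/mol, is what to expect at B3LYP-D3(BJ)/def2-TZVP: it held in eight of ten or more of these steps. For this step the sum is 28.3 kcal/mol and the barrier at B3LYP-D3(BJ)/def2-TZVP 29.1 kcal/mol: 0.8 kcal/mol apart, within the allowance; with nothing added the two barriers lie 7.3 kcal/mol apart; this step is one of the 48 steps counted.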